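`[CH:1]#[N+:9][NH-:4].COC(=O)C[N:3]=[CH2:2]`

Start with the ring, everyone: five atoms, C1, N9, N4, C2 and N3, are where the bonds change in this step. You get them from two molecules, and here is the reaction as drawn: `[CH:1]#[N+:9][NH-:4].COC(=O)C[N:3]=[CH2:2]>>COC(=O)C[N:3]1[CH:1]=[N:9][NH:4][CH2:2]1`. As drawn, from left to right, this step is a 1,3-dipolar cycloaddition of a nitrile imine to an imine. Partner A is `[CH:1]#[N+:9][NH-:4]`, which bears C1, N4 and N9, and partner B is `[CH2:2]=[N:3]CC(=O)OC`, which bears C2 and N3.

Now read the labels on the product, as you do with any drawing. Which bonds have to form? C1 has to bond to N3, and N4 has to bond to C2. Those two new bonds close the ring. What happens to the bonds already there? C1-N9 is drawn triple in partner A and double in the product, and N3-C2 drops to a single bond. And what sits on the reacting atoms? N3 carries a methylene group that leads to the ester group, C2 is a plain methylene end, and C1 and N4 each bear one hydrogen.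

That leaves you with some open questions. Do the two new bonds change in one stage? Which one moves first? Where on the path does the saddle point lie? And what does the whole thing cost?

Go to the transition state, a true saddle point with a single imaginary frequency of 311i cm-1. The optimised structure has 2.10 Å for C1-N3 and 2.53 Å for N4-C2 at the transition state. Compare that with the finished ring: C1-N3 measuring 1.40 Å at the product end of the path and N4-C2 measuring 1.47 Å.

How far has each new bond come? You need a measure for that, and here charges are IAO charges and bond orders are Wiberg bond orders in the IAO basis, at B3LYP-D3(BJ)/def2-SVP. C1-N3 has covered 27% of the way to its product bond order at the transition state, and N4-C2 has covered 16% of the way to its product bond order. The two forming bonds have made 21% of their change in bond order on average. The bonds of the starting framework show a bond order of 2.03 for C1-N9, a bond order of 1.77 for N3-C2 and a bond order of 1.51 for N9-N4.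

What about the sequence? Along the path C1-N3 changes before N4-C2. And the shape of the path? The path has a single stage. Its position? The saddle point is early.

Which partner gives electrons to which? Look at the frontier orbitals of the two molecules: the gap from the HOMO of partner B to the LUMO of partner A at B3LYP-D3(BJ)/def2-SVP, 6.4 eV, is larger than the gap from the HOMO of partner A to the LUMO of partner B at B3LYP-D3(BJ)/def2-SVP, 5.9 eV.

Now you can turn to energies, and energies are given in electronic energy at ωB97M-V/def2-TZVP//B3LYP-D3(BJ)/def2-SVP in the gas phase and a barrier is counted from the complex of the two partners, unless something else is named. What does it cost to bend each partner into shape? The electronic distortion energy of partner A at B3LYP-D3(BJ)/def2-SVP in the gas phase, 11.3 kcal/mol, is larger than that of partner B, 1.6 kcal/mol. Once the two distorted partners meet, you have an electronic interaction energy of -12.2 kcal/mol between the two distorted partners at the transition state at B3LYP-D3(BJ)/def2-SVP in the gas phase.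

How high is the climb, then? The calculation gives a barrier of 11.8 kcal/mol above the complex of the two partners, in electronic energy at ωB97M-V/def2-TZVP//B3LYP-D3(BJ)/def2-SVP in the gas phase. And where does the step end, once the ring is closed? The path finishes with a reaction energy that comes to -57.8 kcal/mol between the minima at the two ends of the path, in electronic energy at ωB97M-V/def2-TZVP//B3LYP-D3(BJ)/def2-SVP in the gas phase.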